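`C=C/[CH:4]=[N+:2](/C)[O-:1].C/[CH:5]=[CH:9]/C`

Student: Could you walk me along the path by which these two molecules close a ring?

Tutor: Gladly. Start with the ring of atoms in which the bonds change: at the transition state, the reacting atoms O1, N2, C4, C5 and C9 form a ring of five. Here is the reaction as drawn: `C=C/[CH:4]=[N+:2](/C)[O-:1].C/[CH:5]=[CH:9]/C>>C=C[C@@H:4]1[N:2](C)[O:1][C@H:9](C)[C@H:5]1C`. The step drawn here, read from left to right, is a 1,3-dipolar cycloaddition of a nitrone to an alkene.

Read the left side atom by atom. In `C=C/[CH:4]=[N+:2](/C)[O-:1]`, C4 carries a vinyl group and a hydrogen and is joined by a double bond to N2. N2 carries a methyl group and a formal positive charge, and O1, bonded to N2, carries a formal negative charge. In `C/[CH:5]=[CH:9]/C`, C5 and C9 are joined by a double bond, and each of them carries a methyl group and a hydrogen.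

Now the right side. The structure `C=C[C@@H:4]1[N:2](C)[O:1][C@H:9](C)[C@H:5]1C` carries no formal charges. Its ring runs from O1 to N2, on to C4, then to C5, then to C9, and back to O1. The vinyl group stays on C4, and methyl groups stand on N2, C5 and C9.

Set the two sides against each other. Each new bond joins an atom of one partner to an atom of the other: C4 meets C5, and O1 meets C9. Two bonds form, C4-C5 and O1-C9. C4-N2 drops to a single bond, and C5-C9 drops to a single bond.

Now we walk the path. The setting, unless another is named: electronic energy, B3LYP-D3(BJ)/def2-SVP, the gas phase, with a barrier measured from the complex of the two partners. By bond order is meant the Wiberg bond order in the IAO basis. Along the path the bonds change in one stage.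

Where does the transition state lie? The transition state comes at 49% of the stretch of the path in which the bonds change. Look at C4-C5 and O1-C9 at that place: 49% of the way along the stretch of the path in which the bonds change, the electronic energy at B3LYP-D3(BJ)/def2-SVP in the gas phase lies 20.1 kcal/mol above the complex of the two partners; C4-C5 measures 2.16 Å (bond order 0.41), O1-C9 measures 2.05 Å (0.38).

How high is the barrier? The calculation puts it at a barrier of 20.1 kcal/mol above the complex of the two partners, in electronic energy at B3LYP-D3(BJ)/def2-SVP in the gas phase. Beside it stands a barrier of 22.3 kcal/mol above the complex of the two partners, in electronic energy at ωB97M-V/def2-TZVP//B3LYP-D3(BJ)/def2-SVP in the gas phase.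

How far have the forming bonds come at the transition state? At the transition state the two forming bonds stand, on average, at 41% of their change in bond order; under 40% counts as early and over 60% as late, so it is central; the per cent of the stretch measures something else, the place on the way.

Stay with C4-C5 and O1-C9 at the next place to read them: 97% of the way along the stretch of the path in which the bonds change, the electronic energy at B3LYP-D3(BJ)/def2-SVP in the gas phase lies 7.9 kcal/mol below the complex of the two partners; C4-C5 measures 1.62 Å (bond order 0.92), O1-C9 measures 1.56 Å (0.86). At 97% of that stretch the path is not yet at its end: the energy there lies 9.5 kcal/mol above the minimum at the product end of the path. The step has a -17.4 kcal/mol reaction energy between the minima at the two ends of the path, in electronic energy at B3LYP-D3(BJ)/def2-SVP in the gas phase.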